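`Brc1ccc([S@:4]([S:1][CH3:8])=[O:5])cc1>>[CH2:8]=[S:1].Brc1ccc([S:4][OH:5])cc1`

`Fc1c(F)c(F)c([S@:4]([S:1][CH3:8])=[O:5])c(F)c1F>>[CH2:8]=[S:1].Fc1c(F)c(F)c([S:4][OH:5])c(F)c1F`

One class holds both reactions shown: taken from left to right as drawn, either one is a syn elimination of a thiosulfinate over five centres, giving a thiocarbonyl compound and a sulfenic acid.

The single change between the two reactions is the aryl group on S4: the 4-bromophenyl member has a 4-bromophenyl ring at that atom, the pentafluorophenyl member a pentafluorophenyl ring. On the left-hand side of each reaction stands one molecule, a thiosulfinate. Its chain runs from the methyl carbon C8, which bears H8 among its hydrogens, through S1 to S4, and S4 is double-bonded to the oxygen O5. On the right-hand side stand two molecules. One is the thiocarbonyl compound, made up of C8 and S1, with two hydrogens on C8. The other is the sulfenic acid, in which S4 is bound to the ring and to O5, and O5 bears the former H8. The bond changes are the same in both members. H8-C8 and S1-S4 break. H8-O5 forms as a new bond. C8-S1 rises to a double bond, and S4-O5 drops to a single bond. On both sides the changed group is bonded directly to S4, an atom whose bonds change. On the ring of the 4-bromophenyl member one bromine stands opposite the carbon bound to S4; the ring of the pentafluorophenyl member has a fluorine on each of its five other carbons.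

Only the medium changes; the reaction energies stay electronic and at B3LYP-D3(BJ)/def2-SVP; both reaction energies are defined alike: the difference between the separate, relaxed molecules of the two sides, with the left-hand side subtracted; the four numbers rest on the structures optimised in the gas phase; reaction energies are ranked with their signs, the more negative being the lower, and not ranked at 1.0 kcal/mol or less apart. In the gas phase the 4-bromophenyl member shows a reaction energy of 20.7 kcal/mol, the pentafluorophenyl member one of 15.6 kcal/mol; the difference comes to 5.1 kcal/mol, and the lower value belongs to the pentafluorophenyl member. In a conductor-like polarizable continuum model of acetonitrile, 18.4 kcal/mol is computed as the reaction energy of the 4-bromophenyl member, 13.9 kcal/mol as that of the pentafluorophenyl member; the two differ by 4.5 kcal/mol, with the pentafluorophenyl member the lower. The difference, the pentafluorophenyl member's reaction energy less the 4-bromophenyl member's, is what a formal exchange would cost or give: the pentafluorophenyl member's reaction forwards together with the 4-bromophenyl member's backwards. On going from the gas phase to the conductor-like model of acetonitrile the reaction energy of the 4-bromophenyl member shifts by -2.3 kcal/mol, the one of the pentafluorophenyl member by -1.7 kcal/mol; the difference between the two changes by 0.6 kcal/mol, from -5.1 kcal/mol to -4.5 kcal/mol. From 51 reactions of this class 64 pairs were formed and counted: by size, reaction energies shift by 2.3 kcal/mol in the median and differences change by 0.5 kcal/mol; eight in ten differences change by no more than 1.2 kcal/mol; a lower member can be named in the gas phase in 52 pairs: in the conductor-like model of acetonitrile the same member is lower in 47, the other in none, and the call is too close in 5; that count includes this pair. For one more pair from the class, the difference in the conductor-like model of acetonitrile can be put equal to the one in the gas phase, a rule that is off by 1.2 kcal/mol or less eight times out of ten; in 47 of the 52 ranked pairs the lower member stays the same; for a single reaction energy the median shift is 2.3 kcal/mol, two times the difference's 0.5 kcal/mol or more; the counts compare one setting with the other and give no verdict on the continuum model. The rule, applied to this pair, misses by 0.6 kcal/mol, within the 1.2 kcal/mol allowed; the pentafluorophenyl member stays the lower member, in the gas phase and in the conductor-like model of acetonitrile.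

How often such an estimate holds was counted on some computed cases of the class; for further cases it may hold less often.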